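What happens at the atoms when nitrous oxide meets this alkyne, and what can I take from the calculation on this step?

Start from the drawing: `[N-:7]=[N+:2]=[O:3].Brc1ccc(C[C:1]#[CH:9])cc1>>Brc1ccc(C[c:1]2[n:7][n:2][o:3][cH:9]2)cc1`. As drawn, from left to right, this step is a 1,3-dipolar cycloaddition of nitrous oxide to an alkyne. The left side holds two molecules. The first, `[N-:7]=[N+:2]=[O:3]`, is a chain of three atoms: N7 at one end with the formal negative charge, N2 in the middle with the formal positive charge, and O3 at the other end. Nothing but N2 sits on N7 or on O3. The second, `[CH:9]#[C:1]Cc1ccc(Br)cc1`, has its triple bond between C1 and C9. C9 stands at the end of the carbon chain and carries one hydrogen. C1 carries a methylene group, and that methylene joins a benzene ring with a bromine atom para to it. The right side holds one molecule, `Brc1ccc(C[c:1]2[cH:9][o:3][n:2][n:7]2)cc1`, whose new ring has five atoms: two carbons, two nitrogens and one oxygen. O3-C9 is one new bond, and N7-C1 is the other. C9-C1, a triple bond on the left, is drawn as a ring bond on the right. The formal charges on N7 and N2 are gone from the drawing.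

The two levels differ in how the energy is computed, not in the structures: the geometries are those of B3LYP-D3(BJ)/def2-SVP; the energies are electronic, in the gas phase; by reaction energy is meant the difference between the separate, relaxed molecules of the two sides. From B3LYP/def2-SVP to B3LYP-D3(BJ)/def2-SVP this step's reaction energy goes from -40.7 kcal/mol to -45.1 kcal/mol; the shift is -4.4 kcal/mol. Within the class, over 119 counted steps, the median shift is -4.3 kcal/mol, with eight of ten between -6.0 kcal/mol and -3.9 kcal/mol; this step, one of those counted, lies inside that span. As to a further step of the class, the reaction energy at B3LYP-D3(BJ)/def2-SVP is estimated as the one at B3LYP/def2-SVP less 4.3 kcal/mol, give or take 1.7 kcal/mol, as far as that span reaches from the median; that margin is on the change of level alone. For this step the rule yields -40.7 kcal/mol less 4.3 kcal/mol, that is -45.0 kcal/mol; the calculation at B3LYP-D3(BJ)/def2-SVP has -45.1 kcal/mol, a gap of 0.1 kcal/mol, inside the margin; without the median shift the two values lie 4.4 kcal/mol apart.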